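Take the reaction as drawn, `[H]/N=[CH:7]/[C:1](C)(C)C.N[OH:4]>>C[CH:1](C)C.[H]/N=[CH:7]/[O:4]N`, and you can read off it which groups sit on the reacting atoms. The steps of one class all share one pattern of changing bonds between the same elements; in this step a carbon-hydrogen bond forms, a carbon-oxygen bond forms, a carbon-carbon bond breaks and a hydrogen-oxygen bond breaks; the members are steps that start from two molecules, taken from a public data set and computed anew. For the class it counts which bonds change and which of them share an atom, nothing else in the molecules; no member has more than 10 non-hydrogen atoms.

What do you see on the left? One partner is an imine: C7 carries one hydrogen, a double bond to a nitrogen that bears its own hydrogen, and C1. That C1 is the central carbon of a tert-butyl group, with three methyl groups on it besides C7. The other partner is hydroxylamine, where O4 carries H4 and an amino group.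

Which bonds must change? On the imine, C1-C7 breaks, the bond that joins the tert-butyl carbon to the imine carbon. On the hydroxylamine, H4-O4 breaks. C1-H4 forms, and C7-O4 forms. Where are the reacting atoms at the saddle point? There C1, C7, O4 and H4 form a ring of four atoms. And what is new on the right? You get isobutane, in which C1 bears the former H4, and a new imine, in which C7 bears O4, the oxygen that carries the amino group.

On geometries from B3LYP-D3(BJ)/def2-SVP throughout: electronic energies in the gas phase, with barriers from the separated molecules. At B3LYP-D3(BJ)/def2-SVP this step's barrier is 76.0 kcal/mol, at ωB97M-V/def2-TZVP 86.0 kcal/mol: a move by +10.0 kcal/mol. Over 69 steps of the class, computed alike, that change has a median of +8.8 kcal/mol; its middle eight tenths run from +6.8 kcal/mol to +10.3 kcal/mol: this step lies inside that span. Take the barrier at B3LYP-D3(BJ)/def2-SVP of a next step computed alike and add the median of its class; the barrier at ωB97M-V/def2-TZVP should lie within 2.0 kcal/mol of that: of the steps counted, eight of ten or more bear that out. This step's own two misses: 10.0 kcal/mol with nothing added, 1.2 kcal/mol with the median added (84.8 kcal/mol against 86.0 kcal/mol); the second is within the allowance. This step belongs to the 69 steps counted.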